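The reactant `COc1ccc([C@@H:4]2[N:2]=[C:3](OC)[CH2:6]2)cc1` is a four-membered ring. C4 carries a para-methoxyphenyl group and one hydrogen. C3 carries a methoxy group and is double-bonded to N2, and C6 is a methylene linking C3 to C4. N2 therefore has C3 on one side and C4 on the other, with the two oxygen-bearing groups on the carbons next to it. The step to follow is `COc1ccc([C@@H:4]2[N:2]=[C:3](OC)[CH2:6]2)cc1>>COc1ccc(/[CH:4]=[N:2]/[C:3](OC)=[CH2:6])cc1`. As drawn, from left to right, this step is a four-electron ring opening of a 1-azetine. As drawn, C6-C4 breaks, C3-N2 drops to a single bond, C6-C3 rises to a double bond and N2-C4 rises to a double bond, leaving an open chain with the aryl group still on C4 and the methoxy group still on C3.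

How high is the saddle point on this path? How far does the quoted height depend on the kind of energy chosen? And on which side of the path does the step end?

To fix the terms, unless something else is named, an energy here is an electronic energy at ωB97M-V/def2-TZVP on geometries from B3LYP-D3(BJ)/def2-SVP in the gas phase, and a barrier is counted from the reactant at its lowest located minimum. The saddle point of the step carries a 32.3 kcal/mol barrier in electronic energy above the reactant at its lowest located minimum at ωB97M-V/def2-TZVP//B3LYP-D3(BJ)/def2-SVP in the gas phase. Next along the line of corrections comes a 30.6 kcal/mol barrier in electronic energy with zero-point energy above the reactant at its lowest located minimum at ωB97M-V/def2-TZVP//B3LYP-D3(BJ)/def2-SVP in the gas phase. The thermal step beyond it brings a 30.6 kcal/mol barrier in enthalpy above the reactant at its lowest located minimum at ωB97M-V/def2-TZVP//B3LYP-D3(BJ)/def2-SVP in the gas phase.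

The quantity that enters a rate constant through transition state theory is the difference between the saddle point and the reactant with all thermal motion and its statistical weight counted. The first figure of this kind is a 31.1 kcal/mol barrier in free energy (harmonic, 1 atm) above the reactant at its lowest located minimum at ωB97M-V/def2-TZVP//B3LYP-D3(BJ)/def2-SVP in the gas phase. Referred to the other standard state, the figure is a 31.1 kcal/mol barrier in free energy (harmonic, 1 M) above the reactant at its lowest located minimum at ωB97M-V/def2-TZVP//B3LYP-D3(BJ)/def2-SVP in the gas phase. The treatment of the low modes is the next choice, and it brings a 30.8 kcal/mol barrier in free energy (low modes after Grimme, 1 atm) above the reactant at its lowest located minimum at ωB97M-V/def2-TZVP//B3LYP-D3(BJ)/def2-SVP in the gas phase. The same treatment at the other standard state gives a 30.8 kcal/mol barrier in free energy (low modes after Grimme, 1 M) above the reactant at its lowest located minimum at ωB97M-V/def2-TZVP//B3LYP-D3(BJ)/def2-SVP in the gas phase. For comparison, going from electronic energy to free energy (low modes after Grimme, 1 atm) at B3LYP-D3(BJ)/def2-SVP in the gas phase lowers the barrier, counted from the reactant at its lowest located minimum, by 1.6 kcal/mol.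

Where does the step lead? The step shows a -3.4 kcal/mol reaction energy in electronic energy between the minima at the two ends of the path at B3LYP-D3(BJ)/def2-SVP in the gas phase. The path ends with a 3.3 kcal/mol reaction energy in electronic energy between the minima at the two ends of the path at ωB97M-V/def2-TZVP//B3LYP-D3(BJ)/def2-SVP in the gas phase.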